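The 4-fluorophenyl member: `C[C:6]1(C)[CH:4]=[CH:8][CH:2]=[C:5](c2ccc(F)cc2)[S:1]1>>C[C:6](C)=[CH:4]/[CH:8]=[CH:2]\[C:5](c1ccc(F)cc1)=[S:1]`

The ethoxy member: `CCO[C:5]1=[CH:2][CH:8]=[CH:4][C:6](C)(C)[S:1]1>>CCO[C:5](/[CH:2]=[CH:8]\[CH:4]=[C:6](C)C)=[S:1]`

Each of the two reactions drawn here, read from left to right, is a six-electron ring opening of a 2H-thiopyran, in which the bond from sulfur to the saturated ring carbon breaks, to an open-chain thiocarbonyl compound with a cis middle double bond.

What stays the same in both: a six-membered ring of one sulfur and five carbons, with two ring double bonds. The saturated ring carbon is C6, which carries two methyl groups and is bonded to S1 and C4. The ring order is C6, C4, C8, C2, C5, S1, with the double bonds drawn at C4-C8 and C2-C5.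

The drawn change is identical for the two members. S1-C6 breaks and the ring opens; no pair of atoms becomes newly bonded, and no hydrogen shifts. S1-C5 rises to a double bond. C6-C4 rises to a double bond, and C8-C2 rises to a double bond. C4-C8 drops to a single bond, and C2-C5 drops to a single bond.

The one group that differs is the substituent on C5: a phenyl ring with fluorine para to its bond to C5 in the 4-fluorophenyl member, and an ethoxy group bonded through its oxygen in the ethoxy member. C5 is bonded directly to S1, so the group stands next to an end of the breaking bond, on a carbon that keeps its three bonded neighbours while two of its bonds change order.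

The products are open chains. In each, C5 is a thiocarbonyl carbon with S1 doubly bonded to it and the varied group on it: a thioketone in the 4-fluorophenyl member, and in the ethoxy member a carbon bearing both the sulfur and the ethoxy oxygen. From C5 the chain runs to the cis C8-C2 double bond, then through C4 to C6, which carries its two methyl groups.

The numbers compared are electronic energies in the gas phase; a gap is called only where it is larger than 1.0 kcal/mol; both members' barriers are counted from the reactant at its lowest located minimum; one set of geometries, from B3LYP-D3(BJ)/def2-SVP, serves both levels.

For the 4-fluorophenyl member the barrier at M06-2X/def2-TZVP is 31.1 kcal/mol, for the ethoxy member it is 24.4 kcal/mol; between the two lies a gap of 6.7 kcal/mol, the ethoxy member being the lower.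

At ωB97M-V/def2-TZVP one finds a barrier of 32.3 kcal/mol for the 4-fluorophenyl member and of 25.4 kcal/mol for the ethoxy member; between the two lies a gap of 6.9 kcal/mol, the ethoxy member being the lower.

Set against M06-2X/def2-TZVP, ωB97M-V/def2-TZVP moves the 4-fluorophenyl member's barrier by +1.2 kcal/mol and the ethoxy member's by +1.0 kcal/mol; the ethoxy member's barrier less the 4-fluorophenyl member's makes a gap of -6.7 kcal/mol before the change and of -6.9 kcal/mol after, a move of 0.2 kcal/mol.

Over 263 counted pairs, made of 242 reactions of this class, the sizes of the moves have these medians: 1.2 kcal/mol for a barrier, 0.2 kcal/mol for a gap; for eight of ten gaps the move is 0.4 kcal/mol or less; 154 of the pairs have a gap that is called at M06-2X/def2-TZVP: at ωB97M-V/def2-TZVP the order is kept in 148 of these, turned round in none and too close to call in 6; the count takes in this pair too.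

Turning to a further pair of the class, the gap at M06-2X/def2-TZVP stands for the gap at ωB97M-V/def2-TZVP, give or take 0.4 kcal/mol in eight cases of ten; a single barrier is another matter: its median move, 1.2 kcal/mol, is at least twice the gap's, 0.2 kcal/mol; how true either level is lies outside these numbers.

Worked on this pair: a move of 0.2 kcal/mol, within the allowance of 0.4 kcal/mol; the pair's order holds: the ethoxy member has the lower barrier at M06-2X/def2-TZVP and at ωB97M-V/def2-TZVP.

How often such an estimate holds was counted on some computed cases of the class; for further cases it may hold less often.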